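Which bonds have to change in `COC(=O)[C:6](=[CH:4]/[CH:1]=[CH2:8])/[CH:2]=[CH:3]\[CH3:9]>>COC(=O)[C:6](/[CH:4]=[CH:1]\[CH3:8])=[CH:2]/[CH:3]=[CH2:9]`, and how high is the barrier for that change?

The bond H9-C8 has to form and the bond H9-C9 has to break. As drawn, from left to right, this step is a [1,7]-sigmatropic hydrogen shift. Start with the reactant, which is an open chain of seven carbons, in the order C8, C1, C4, C6, C2, C3, C9. C8 is a methylene end with two hydrogens. C9, at the other end, is a methyl group with three hydrogens, and H9 is one of these. Between the two ends stand three carbon-carbon double bonds, C1-C8, C6-C4 and C3-C2, joined through the single bonds C4-C1 and C2-C6. C1, C4, C2 and C3 each carry one hydrogen. C6, the middle atom of the chain, carries no hydrogen of its own; it bears the methyl ester group, attached through the carbonyl carbon.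

H9 leaves C9 and ends up bound to C8, at the far end of the chain. Along the chain, C1-C8 drops to a single bond, C4-C1 rises to a double bond, C6-C4 drops to a single bond, C2-C6 rises to a double bond, C3-C2 drops to a single bond, and C9-C3 rises to a double bond. New in the product are a methyl group at C8, which now bears the former H9, and a methylene end at C9. Its plain structure is the same as that of the reactant, with the two ends of the chain exchanged by label.

Both barriers are electronic energies in the gas phase, counted from the reactant at its lowest located minimum, on geometries from B3LYP-D3(BJ)/def2-SVP. At B3LYP-D3(BJ)/def2-SVP this step's barrier is 20.4 kcal/mol, at B3LYP-D3(BJ)/def2-TZVP 22.7 kcal/mol: a move by +2.3 kcal/mol. The 210 steps of its class computed alike show +2.2 kcal/mol in the median for that change, eight of ten between +1.7 kcal/mol and +2.8 kcal/mol: this step lies inside that span. A next step of this class computed alike: its barrier at B3LYP-D3(BJ)/def2-SVP plus the class's median, give or take 0.6 kcal/mol, is what to expect at B3LYP-D3(BJ)/def2-TZVP: it held in eight of ten or more of these steps. This step's own sum, 22.6 kcal/mol, misses its barrier at B3LYP-D3(BJ)/def2-TZVP by 0.1 kcal/mol: within the allowance; with nothing added the two barriers lie 2.3 kcal/mol apart; this step is one of the 210 steps counted.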